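`O=[C:3]=[CH:1]Br.O=[C:5]=[CH:4]Br`

Groups to read off: a bromine and a hydrogen sit on C1, and the same pair sits on C4; next door, C3 and C5 each carry a doubly bonded oxygen. The step as drawn: `O=[C:3]=[CH:1]Br.O=[C:5]=[CH:4]Br>>O=[C:3]1[C@@H:1](Br)[C:5](=O)[C@H:4]1Br`. As drawn, from left to right, this step is a [2+2] cycloaddition of two ketenes to a cyclobutane-1,3-dione.

Both reactants are the same molecule, labelled apart so that the atoms can be followed. In one copy the chain runs from oxygen through C3 to C1, with a double bond on each side of C3. In the other copy it runs from oxygen through C5 to C4, with a double bond on each side of C5. So each ketene brings one carbon with oxygen on it and one carbon with bromine and hydrogen on it.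

The pairing is head to tail. C1, the bromine-bearing carbon of one ketene, bonds to C5, the oxygen-bearing carbon of the other: C1-C5 forms. C4, the bromine-bearing carbon of the second ketene, bonds to C3: C3-C4 forms. Inside the ketenes, C1-C3 drops to a single bond and C4-C5 drops to a single bond. The oxygens stay doubly bonded to C3 and C5 on both sides of the arrow, and each bromine stays on its carbon.

What is new in the product is a four-membered carbon ring, closed by C1-C5 and C3-C4, with the carbonyl carbons C3 and C5 across from each other. C1 and C4 are now saturated ring carbons, each bearing bromine and hydrogen, and the drawing marks each as a stereocentre.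

Barriers from the separated molecules, in electronic energy, in the gas phase, on geometries optimised at B3LYP-D3(BJ)/def2-SVP. Between B3LYP-D3(BJ)/def2-SVP and B3LYP-D3(BJ)/def2-TZVP this step's barrier moves by +2.2 kcal/mol: from 11.8 kcal/mol to 14.0 kcal/mol. For that change the class's median is +3.0 kcal/mol over 99 steps computed alike; eight of ten lie between +1.7 kcal/mol and +4.0 kcal/mol; this step lies inside that span. Add the class's median to a barrier at B3LYP-D3(BJ)/def2-SVP: in eight of ten or more of these steps the sum lay within 1.3 kcal/mol of the barrier at B3LYP-D3(BJ)/def2-TZVP; on a next step of the class allow for as much. Tried on this step: 14.8 kcal/mol expected, 14.0 kcal/mol found at B3LYP-D3(BJ)/def2-TZVP: off by 0.8 kcal/mol, inside the allowance.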